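In `CC[N+:2](=[CH2:4])[O-:7].COC(=O)[C:8]#[N:3]>>CC[N:2]1[CH2:4][N:3]=[C:8](C(=O)OC)[O:7]1`, an ethyl group sits on N2 and a methyl ester group sits on C8, while C4 carries two hydrogens and N3 and O7 carry no substituent. As drawn, from left to right, this step is a 1,3-dipolar cycloaddition of a nitrone to a nitrile. The nitrone, `[CH2:4]=[N+:2]([O-:7])CC`, is a chain of three heavy atoms, C4, N2 and O7. C4 is a methylene end, doubly bonded to N2. N2 stands between the two ends and carries the formal positive charge as well as the ethyl group. O7 is a terminal oxygen, bonded to N2 alone, and carries the formal negative charge. The nitrile, `COC(=O)[C:8]#[N:3]`, has a cyano group whose carbon, C8, is bonded directly to the carbonyl carbon of the ester group, and that carbonyl carbon also bears a methoxy group. N3 is the terminal nitrogen of the cyano group and has no formal charge. C8 and N3 are joined by a triple bond. The two ends of the nitrone meet the two atoms of that triple bond: the methylene end C4 pairs with the nitrogen N3, and the oxygen end O7 pairs with C8, the carbon bearing the ester group. Two bonds form, C4-N3 and O7-C8. C4-N2 drops to a single bond, and N3-C8 drops from a triple to a double bond. N2-O7 is drawn as a single bond on both sides. What is new in the product, `CC[N:2]1[CH2:4][N:3]=[C:8](C(=O)OC)[O:7]1`, is a five-membered ring closed by the two new bonds: C4 is now a ring methylene between N2 and N3, C8 bears O7, N3 and the ester group, and N2 and O7 carry no formal charge. Gas phase, electronic energies, barriers from the separated molecules; the geometries come from B3LYP-D3(BJ)/def2-SVP. This step's barrier reads 5.0 kcal/mol at B3LYP-D3(BJ)/def2-SVP and 9.5 kcal/mol at B3LYP-D3(BJ)/def2-TZVP, a move by +4.5 kcal/mol. Its class, 49 steps computed alike, has a median of +4.9 kcal/mol for that change, with eight of ten from +4.1 kcal/mol to +5.5 kcal/mol: this step lies inside that span. For a next step of this class computed alike: add the class's median to the barrier at B3LYP-D3(BJ)/def2-SVP and allow for 0.8 kcal/mol: in eight of ten or more of these steps the sum lay that near the barrier at B3LYP-D3(BJ)/def2-TZVP. On this step itself 5.0 kcal/mol with the median added gives 9.9 kcal/mol, 0.4 kcal/mol from the 9.5 kcal/mol at B3LYP-D3(BJ)/def2-TZVP: within that allowance; with nothing added the two barriers lie 4.5 kcal/mol apart; this step is itself among the 49 steps counted.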